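In `FC(F)(F)[C:5](C(F)(F)F)=[O+:6][O-:8].[OH2:1]>>FC(F)(F)[C:5](C(F)(F)F)([O:6][OH:8])[OH:1]`, C5 bears two trifluoromethyl groups and a double bond to O6. As drawn, from left to right, this step is an addition of the O-H bond of a single water or alcohol molecule across a carbonyl oxide, computed in the gas phase. The left side holds two molecules. In the carbonyl oxide `[O-:8][O+:6]=[C:5](C(F)(F)F)C(F)(F)F`, the terminal oxygen O8 is bound to O6 alone; O6 carries a formal positive charge and O8 a formal negative one. The water molecule `[OH2:1]` contributes O1 and H1, and its second hydrogen is unlabelled. The right side holds one molecule, `[OH:8][O:6][C:5]([OH:1])(C(F)(F)F)C(F)(F)F`, whose C5 has four single bonds: to the two trifluoromethyl carbons, to O6 and to O1. Two bonds are new on this side: C5-O1 forms, and O8-H1 forms. One bond is gone: O1-H1 breaks, and H1 passes from O1 to O8. C5-O6 drops to a single bond. Both formal charges are absent from the product as drawn. O6 now links C5 to O8, and O8 with H1 completes a hydroperoxy group on C5. O1 and its unnamed hydrogen make up a hydroxy group on the same carbon. The geometries come from B3LYP-D3(BJ)/def2-SVP and stay the same at both levels; by reaction energy is meant the difference between the separate, relaxed molecules of the two sides; all energies are electronic energies in the gas phase. This step's reaction energy is -60.9 kcal/mol at B3LYP-D3(BJ)/def2-SVP and -51.5 kcal/mol at B3LYP-D3(BJ)/def2-TZVP; the shift is +9.4 kcal/mol. Within the class, over 95 counted steps, the same change of level shifts the reaction energy by +8.8 kcal/mol in the median, by +6.6 kcal/mol to +10.3 kcal/mol in eight of ten; among those counted, this step lies inside that span. As to a further step of the class, the reaction energy at B3LYP-D3(BJ)/def2-TZVP is estimated as the one at B3LYP-D3(BJ)/def2-SVP plus 8.8 kcal/mol, usually to within 2.2 kcal/mol, that span's farthest reach from its median; what the margin covers is the shift's spread among the counted steps, not the error of either level. On this step: -60.9 kcal/mol plus 8.8 kcal/mol gives -52.1 kcal/mol; at B3LYP-D3(BJ)/def2-TZVP the calculation gives -51.5 kcal/mol; the difference, 0.6 kcal/mol, is inside the margin.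

How often such an estimate holds was counted on some computed cases of the class; for further cases it may hold less often.

This step's reaction energy is better taken from ωB97M-V/def2-TZVP, which on the same geometries gives -61.5 kcal/mol.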